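How high is the barrier of the step `CC(C)O/[C:4](=[CH:6]/[C:9](C)=[O:1])[CH3:7]>>CC(C)O[C:4](/[CH:6]=[C:9](/C)[OH:1])=[CH2:7]`, and which number does the word barrier stand for?

The bond H7-O1 has to form and the bond H7-C7 has to break. C7 is the methyl carbon on C4, a carbon that also bears the isopropoxy oxygen, and O1 is the carbonyl oxygen on C9. Between them runs the chain of C4, C6 and C9. In the drawn product, C7-C4 rises to a double bond and C4-C6 drops to a single bond; C6-C9 rises to a double bond and C9-O1 drops to a single bond.

The step drawn here, read from left to right, is a [1,5] sigmatropic shift of hydrogen from a methyl group, cis to the carbonyl group, to the oxygen of an enone or enal, giving a dienol.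

How high does the saddle point stand above the reactant? How far does that height move with the kind of energy, with the level of theory and with the medium?

Unless something else is named, an energy here is an electronic energy at ωB97M-V/def2-TZVP on geometries from B3LYP-D3(BJ)/def2-SVP in the gas phase, and a barrier is counted from the reactant at its lowest located minimum. The calculation gives this step a 29.3 kcal/mol barrier in electronic energy above the reactant at its lowest located minimum at ωB97M-V/def2-TZVP//B3LYP-D3(BJ)/def2-SVP in the gas phase.

Next in line for this step comes a 26.7 kcal/mol barrier in electronic energy with zero-point energy above the reactant at its lowest located minimum at ωB97M-V/def2-TZVP//B3LYP-D3(BJ)/def2-SVP in the gas phase. The saddle point then carries a 25.9 kcal/mol barrier in enthalpy above the reactant at its lowest located minimum at ωB97M-V/def2-TZVP//B3LYP-D3(BJ)/def2-SVP in the gas phase. The step also has a 27.8 kcal/mol barrier in free energy (harmonic, 1 atm) above the reactant at its lowest located minimum at ωB97M-V/def2-TZVP//B3LYP-D3(BJ)/def2-SVP in the gas phase.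

A further treatment of the soft vibrations places each vibration's entropy between that of a harmonic oscillator and that of a free rotor, the softer the vibration, the closer to the rotor, and keeps the remaining vibrational terms harmonic.

That treatment leads to a 27.6 kcal/mol barrier in free energy (low modes after Grimme, 1 atm) above the reactant at its lowest located minimum at ωB97M-V/def2-TZVP//B3LYP-D3(BJ)/def2-SVP in the gas phase. The standard state comes next, and the harmonic treatment has a 27.8 kcal/mol barrier in free energy (harmonic, 1 M) above the reactant at its lowest located minimum at ωB97M-V/def2-TZVP//B3LYP-D3(BJ)/def2-SVP in the gas phase. The treatment of the soft modes has a 27.6 kcal/mol barrier in free energy (low modes after Grimme, 1 M) above the reactant at its lowest located minimum at ωB97M-V/def2-TZVP//B3LYP-D3(BJ)/def2-SVP in the gas phase.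

The level of theory is the next thing to vary, on the same geometries. With the saddle point and the minima on both sides kept as optimised at B3LYP-D3(BJ)/def2-SVP, the barrier in electronic energy above the reactant at its lowest located minimum in the gas phase comes to 26.9 kcal/mol at B3LYP-D3(BJ)/def2-SVP, 31.0 kcal/mol at B3LYP/6-31G(d), 28.7 kcal/mol at ωB97X-D/def2-SVP, 29.6 kcal/mol at ωB97X-D/def2-TZVP and 29.3 kcal/mol at ωB97M-V/def2-TZVP.

Each of these can also be set against the level of the geometries. In electronic energy in the gas phase, the change from B3LYP-D3(BJ)/def2-SVP to B3LYP/6-31G(d)//B3LYP-D3(BJ)/def2-SVP raises the barrier, counted from the reactant at its lowest located minimum, by 4.1 kcal/mol. For the range-separated functional, in electronic energy in the gas phase, the change from B3LYP-D3(BJ)/def2-SVP to ωB97X-D/def2-SVP//B3LYP-D3(BJ)/def2-SVP raises the barrier, counted from the reactant at its lowest located minimum, by 1.8 kcal/mol. With the triple-zeta basis, in electronic energy in the gas phase, the change from B3LYP-D3(BJ)/def2-SVP to ωB97X-D/def2-TZVP//B3LYP-D3(BJ)/def2-SVP raises the barrier, counted from the reactant at its lowest located minimum, by 2.7 kcal/mol.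

The medium comes last. Going from the gas phase to a conductor-like polarizable continuum model of acetonitrile at B3LYP-D3(BJ)/def2-SVP, in electronic energy, raises the barrier, counted from the reactant at its lowest located minimum, by 1.1 kcal/mol, and going from the gas phase to the SMD (solvation model based on density) continuum model of acetonitrile at B3LYP-D3(BJ)/def2-SVP, in electronic energy, moves the barrier, counted from the reactant at its lowest located minimum, by 0.7 kcal/mol, which counts as about the same. For the second solvent, going from the gas phase to a conductor-like polarizable continuum model of toluene at B3LYP-D3(BJ)/def2-SVP, in electronic energy, moves the barrier, counted from the reactant at its lowest located minimum, by 0.6 kcal/mol, which counts as about the same, and going from the gas phase to the SMD (solvation model based on density) continuum model of toluene at B3LYP-D3(BJ)/def2-SVP, in electronic energy, moves the barrier, counted from the reactant at its lowest located minimum, by 0.5 kcal/mol, which counts as about the same.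

The path ends at the dienol `C=C(/C=C(/C)O)OC(C)C`. The step has a reaction energy in electronic energy between the minima at the two ends of the path at B3LYP-D3(BJ)/def2-SVP in the gas phase that comes to 15.4 kcal/mol. It also has a reaction energy in electronic energy between the minima at the two ends of the path at ωB97M-V/def2-TZVP//B3LYP-D3(BJ)/def2-SVP in the gas phase that comes to 14.0 kcal/mol.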